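The bonds that have to be broken and made are read from the labelled reaction `COc1ccc([N:1]2[C:4](=O)[CH2:8][C:9]2(C)C)cc1>>COc1ccc([N:1]=[C:4]=O)cc1.C[C:9](C)=[CH2:8]`. The step drawn here, read from left to right, is a [2+2] cycloreversion of a beta-lactam to an alkene and an isocyanate. The reactant `COc1ccc([N:1]2[C:4](=O)[CH2:8][C:9]2(C)C)cc1` is one molecule with a four-membered ring of N1, C4, C8 and C9. N1 is the ring nitrogen: it is bonded to C4 and C9 and carries a para-methoxyphenyl group. C4 is the ring's carbonyl carbon, with its oxygen outside the ring, and is joined to N1 and C8. C8 is a methylene carbon with two hydrogens, lying between C4 and C9. C9 is a quaternary carbon that carries two methyl groups and is bonded to N1 on the other side of the ring. Two ring bonds that share no atom, C8-C4 and C9-N1, break. The ring separates into two molecules, one holding N1 and C4, the other holding C8 and C9. In the isocyanate `COc1ccc([N:1]=[C:4]=O)cc1`, N1-C4 rises to a double bond, and C4 now bears two double bonds, one to N1 and one to its oxygen. In the alkene `[CH2:8]=[C:9](C)C`, C8-C9 rises to a double bond, with C8 as the methylene end. The class here is one where one molecule passes through the saddle point; the barriers stand above the reactant at its lowest located minimum, and B3LYP-D3(BJ)/def2-SVP, gas phase, supplied energies, geometries and harmonic frequencies. A barrier with zero-point energy is the electronic barrier plus the change in the energy that vibrations retain at absolute zero. This step shows 45.9 kcal/mol as electronic barrier and 43.4 kcal/mol with zero-point energy, hence a correction of -2.5 kcal/mol. 46 steps counted for the class: a median correction of -3.3 kcal/mol, four in five between -3.5 kcal/mol and -2.5 kcal/mol; this step's correction lies at the upper end of that range. An estimate for a further step of the class: its electronic barrier with 3.3 kcal/mol taken off, give or take 0.8 kcal/mol; at least four counted steps in five bear that out. For this step the median correction gives 42.6 kcal/mol, the computed barrier 43.4 kcal/mol: a gap of 0.8 kcal/mol, inside the margin.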